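Here is the step as drawn: `c1ncc(/[CH:3]=[CH:2]/C(=O)N2CCN(CC2)Cc2ccc(cc2)OC(F)(F)F)cc1.[cH:6]1[cH:4]o[cH:8][cH:9]1>>[C@@H:2]1(C(=O)N2CCN(CC2)Cc2ccc(cc2)OC(F)(F)F)[C@H:4]2O[C@H:8]([CH:9]=[CH:6]2)[C@H:3]1c1cccnc1`

C3-C8 has to form. C2-C4 has to form. Those are the two new bonds, and I see no bond lost outright. C2-C3 becomes single. C8-C9 and C6-C4 drop to single bonds as well. C9-C6 turns into a double bond. The reaction is a Diels-Alder reaction.

I name the partners now. The molecule with the alkene is the substrate, and the five-membered ring with the oxygen is the furan.

Next, the neighbours of the reacting atoms. C2 carries the amide carbonyl. C3 carries the pyridine ring. Each of the two also carries one hydrogen. C8 and C4 are the two carbons bonded to the furan oxygen. In the product, that oxygen bridges C8 and C4.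

So the two ends of the alkene bear different groups. That gives me my questions. Do the two new bonds look alike at the transition state? How far has each one come? What happens to the old bonds there? Which partner gives electrons? How high is the climb? I take them one at a time. A neural network potential named OrbMol v2 provided both geometries and energies. The potential was trained to match ωB97M-V/def2-TZVPD. A small network trained on like steps at the potential's target DFT level corrected both geometries and energies.

I begin with the lengths. C3-C8 in the transition structure, 2.05 Å, is shorter than C2-C4, 2.16 Å. Beside them I set C3-C8 measuring 1.57 Å at the path's end and C2-C4 measuring 1.57 Å at the path's product end.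

Lengths cover only the new bonds. I need a second measure for the old ones. GFN2-xTB provided charges and Wiberg bond orders.

The two new bonds carry a C3-C8 bond order of 0.40 at the saddle point and a C2-C4 bond order of 0.35. The alkene of the substrate shows a C2-C3 bond order of 1.39. The furan ring shows a C8-C9 bond order of 1.29, a C6-C4 bond order of 1.30 and a C9-C6 bond order of 1.56.

Now the electrons. Which partner gives them? The furan has given up electron density at the transition state, and the substrate has taken up electron density at the transition state.

Now the energy. How high is the climb? The zero is the separate molecules, with gas-phase electronic energy. The calculation yields a barrier of 17.4 kcal/mol. The barrier belongs to one initial conformer.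

One question is left: what is the balance between the two sides? I write down a reaction energy of -12.4 kcal/mol between the isolated, relaxed molecules of the two sides. The carbonyl group on the alkene lies under the diene (endo), and the other approach is not told here.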